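`O=[C:5]=[CH:9]Br.C1[CH:4]=[CH:1]1`

Which of C9-C1, C5-C4, C9-C5 and C4-C1 have to be made or broken in `O=[C:5]=[CH:9]Br.C1[CH:4]=[CH:1]1>>O=[C:5]1[C@H:9](Br)[C@H:1]2C[C@@H:4]12`?

As drawn, from left to right, this step is a [2+2] cycloaddition of a ketene with an alkene to a cyclobutanone.

Two bonds form, C9-C1 and C5-C4. C9-C5 drops to a single bond, and C4-C1 drops to a single bond; neither is lost.

What sits at the reacting atoms? In the ketene, C5 bears the oxygen through a double bond, and C9 bears a bromine and a hydrogen. In cyclopropene, C1 and C4 each bear one hydrogen, and a methylene carbon completes the three-membered ring with them.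

What is new in the product? A four-membered ring of C5, C9, C1 and C4, which shares its C1-C4 edge with the three-membered ring. C5 is now a ketone carbon, and C9, C1 and C4 are each bonded to four atoms.

The geometries come from B3LYP-D3(BJ)/def2-SVP; the barriers, electronic energies in the gas phase, count from the separated molecules.

+1.6 kcal/mol: by so much this step's barrier moves from B3LYP-D3(BJ)/def2-SVP, 10.5 kcal/mol, to B3LYP-D3(BJ)/def2-TZVP, 12.1 kcal/mol.

Among the 76 steps of its class computed alike the median move is +2.8 kcal/mol; between +2.0 kcal/mol and +4.0 kcal/mol lie eight of ten: this step lies under the lower end of that span.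

In eight of ten or more of these steps the class's median, added to the barrier at B3LYP-D3(BJ)/def2-SVP, gave the barrier at B3LYP-D3(BJ)/def2-TZVP to within 1.2 kcal/mol: on a next step of the class computed alike allow for that much.

Taken as it is, this step's barrier at B3LYP-D3(BJ)/def2-SVP misses the one at B3LYP-D3(BJ)/def2-TZVP by 1.6 kcal/mol; with the median added the sum reads 13.3 kcal/mol and misses by 1.2 kcal/mol: within the allowance; the allowance is the greater distance from the median to an end of the span, so a step past the end nearer the median may still lie within it.

This step belongs to the 76 steps counted.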